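What happens at the reacting atoms when the substrate meets the isobutyryl pyrrolidinopyridinium and the isobutyrate, and what is the barrier?

Let us begin with the drawing: `Cc1ccccc1OC[C@@H](COc1ccc(/C=C2\SC(=O)NC2=O)cc1)[OH:5].CC(C)[C:7](=O)[n+:4]1ccc(N2CCCC2)cc1.CC(C)C(=O)[O-:1]>>Cc1ccccc1OC[C@@H](COc1ccc(/C=C2\SC(=O)NC2=O)cc1)[O:5][C:7](=O)C(C)C.CC(C)C(=O)[OH:1].c1c[n:4]ccc1N1CCCC1`. In the substrate, O5 is a hydroxyl oxygen carrying H5. Its carbon is a stereocentre bearing two methylene arms, and each arm is joined to an aryl ether oxygen. In the acyl partner, C7 is a carbonyl carbon bonded to an isopropyl group and to N4. N4 is the nitrogen of a six-membered ring and carries the formal positive charge, and a pyrrolidine nitrogen stands on the ring carbon para to it. O1 is an oxygen of the isobutyrate and carries the formal negative charge.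

In kind, the step is an acyl transfer from an acyl pyridinium ion to an alcohol, with a carboxylate taking the proton.

Now compare the two sides of the drawing. O5-C7 forms and H5-O1 forms. C7-N4 breaks and O5-H5 breaks. In the products, N4 is a neutral ring nitrogen and O1 carries the former H5. That leaves the open questions. At the saddle point, is H5 closer to O5 or to O1? Is C7 closer to O5 or to N4?

For the bonds that break, the computation finds C7-N4 measuring 1.47 Å at the path's reactant end and O5-H5 at 0.99 Å at the reactant end. The saddle point shows lengths of 2.09 Å for O5-C7 and 1.15 Å for H5-O1 and 1.52 Å for C7-N4 and 1.28 Å for O5-H5. For the bonds that form, the product side has O5-C7 measuring 1.36 Å in the path's last minimum and H5-O1 at 0.98 Å at the path's end.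

Lengths are one view of these pictures, and bond orders are another. GFN2-xTB gave the Wiberg bond orders. On that scale, what do the bonds at H5 and at C7 look like? For H5, the computed structure shows O5-H5 with a bond order of 0.32 at the saddle and H5-O1 with a bond order of 0.51. For C7, it has O5-C7 with a bond order of 0.24 and C7-N4 with a bond order of 0.84.

What remains is the energy. Both energies and geometries come from a neural network potential, OrbMol v2. The potential was built to copy ωB97M-V/def2-TZVPD. A small network taught on like steps at the potential's target DFT level adjusted the electronic energies and left the geometries unchanged. Energies are gas-phase electronic energy, measured from the path's first minimum; at the reactant end the molecules form one complex. How high is the climb to this saddle point? The computation shows a barrier that comes to 7.1 kcal/mol. And how do the two sides compare? Setting products against reactants yields a -18.1 kcal/mol reaction energy between the two end minima, the products staying together as one complex. The barrier starts from one conformer and arrangement of the partners, and a lower one is not ruled out. The electronic energies contain no zero-point energy, while a hydrogen moves in this step. The path ends with the pyridine off the carbon, and a shallow adduct in between cannot be ruled out at the reference level.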